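The bonds to be made in `c1csc([C:1]#[N+:5][O-:7])c1.c1coc([CH:4]=[S:3])n1>>c1csc([C:1]2=[N:5][O:7][C@@H:4](c3ncco3)[S:3]2)c1` are C1-S3 and O7-C4. C1-N5 is drawn as a triple bond on the left and as a double bond on the right, and S3-C4 drops to a single bond. The step drawn here, read from left to right, is a 1,3-dipolar cycloaddition of a nitrile oxide to a thiocarbonyl group.

Three of the reacting atoms come from `[O-:7][N+:5]#[C:1]c1cccs1`: C1, N5 and O7. C1 has two neighbours there, N5 and a carbon of the thiophene ring, while N5 bears the formal positive charge and O7 the formal negative charge. The other two come from `[S:3]=[CH:4]c1ncco1`: S3 and C4. C4 has three neighbours there: S3, one hydrogen and a carbon of the oxazole ring. The drawing joins C1 to S3 and O7 to C4, so a ring closes that runs from C1 through N5, O7, C4 and S3 back to C1. In `c1csc([C:1]2=[N:5][O:7][C@@H:4](c3ncco3)[S:3]2)c1` this ring has five members, and N5 and O7 carry no formal charge. C1 now has three neighbours and C4 has four, and C4 is drawn as a stereocentre. S3 stands between C1 and C4, and O7 stands between N5 and C4. The sulfur of the thiophene ring and the oxygen and nitrogen of the oxazole ring take part in neither new bond.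

The energies of this path belong to the setting, unless another is named: electronic energy, B3LYP-D3(BJ)/def2-SVP, the gas phase, with a barrier measured from the complex of the two partners. In what comes, charges are IAO charges and bond orders are Wiberg bond orders in the IAO basis.

Where does the transition state lie? 38% of the stretch of the path in which the bonds change lies before the transition state. The bonds to look at there are C1-S3 and O7-C4: 38% of the way along the stretch of the path in which the bonds change, the electronic energy at B3LYP-D3(BJ)/def2-SVP in the gas phase lies 8.6 kcal/mol above the complex of the two partners; C1-S3 measures 2.36 Å (bond order 0.32), O7-C4 measures 2.40 Å (0.19). How far have the two forming bonds come at this point? Early or late is judged here by the bond orders: on average the two forming bonds have come 26% of their way at the transition state (early under 40%, late over 60%), which makes it early; the place on the way, in per cent of the stretch, is a second measure. How high does this saddle point stand? The calculation gives a barrier of 8.6 kcal/mol at B3LYP-D3(BJ)/def2-SVP in the gas phase, in electronic energy, above the complex of the two partners, and beside it a barrier of 9.5 kcal/mol at ωB97M-V/def2-TZVP//B3LYP-D3(BJ)/def2-SVP in the gas phase, in electronic energy, above the complex of the two partners.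

Do the two new bonds change together or one after the other? Along the path O7-C4 lags behind C1-S3. In figures, C1-S3 reaches half of its change at 50% of the stretch of the path in which the bonds change, and O7-C4 reaches half of its change at 67% of that stretch. Along the path the bonds change in one stage.

C1-S3 and O7-C4 are the bonds to look at again: 97% of the way along the stretch of the path in which the bonds change, the electronic energy at B3LYP-D3(BJ)/def2-SVP in the gas phase lies 19.6 kcal/mol below the complex of the two partners; C1-S3 measures 1.85 Å (bond order 0.96), O7-C4 measures 1.55 Å (0.85). The path goes on beyond the point at 97% of that stretch: the energy there is still 5.5 kcal/mol above the minimum at the product end of the path. The step has a reaction energy of -25.1 kcal/mol at B3LYP-D3(BJ)/def2-SVP in the gas phase, in electronic energy, between the minima at the two ends of the path. B3LYP-D3(BJ)/def2-SVP puts this step's reaction energy too high: on the same geometries ωB97M-V/def2-TZVP gives -38.1 kcal/mol.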